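Look at the left side of the drawing, `C[C:5](=[O:3])[CH:2]=[C:10]=[O:1].C[C:8](C(F)(F)F)=[O:4]>>C[C:5]1=[CH:2][C:10](=[O:1])[O:4][C@@:8](C)(C(F)(F)F)[O:3]1`: the carbonyl carbon C5 carries a methyl group, its neighbour C2 carries a hydrogen, and C10 is the central carbon of a ketene, while the carbonyl carbon C8 of the other molecule carries a methyl group and a trifluoromethyl group. The step drawn here, read from left to right, is a [4+2] cycloaddition of an alpha-oxoketene with a carbonyl compound to a 1,3-dioxin-4-one.

The ketene molecule, `C[C:5](=[O:3])[CH:2]=[C:10]=[O:1]`, has an acetyl group on C2; C10 has double bonds to C2 and to O1, and O3 is the ketone oxygen on C5. The other molecule, `C[C:8](=[O:4])C(F)(F)F`, is a ketone with O4 as its oxygen. The right side holds one molecule, `C[C:5]1=[CH:2][C:10](=[O:1])[O:4][C@@:8](C)(C(F)(F)F)[O:3]1`. It is a six-membered ring of four carbons and two oxygens. Two bonds are new: O3-C8 forms and C10-O4 forms. Of the old double bonds, C8-O4 drops to a single bond, O3-C5 drops to a single bond and C2-C10 drops to a single bond. C5-C2 rises to a double bond, which leaves C5 as an alkene carbon bearing O3 and the methyl group. C10 ends up as the carbonyl carbon of an ester group, with O1 as its carbonyl oxygen and O4 as its ring oxygen. C8 now bears four different groups, namely the methyl group, the trifluoromethyl group, O3 and O4, and the product is drawn with one defined stereocentre there.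

The comparison is of electronic energies in the gas phase; one set of geometries, optimised at B3LYP-D3(BJ)/def2-SVP, serves both levels; each reaction energy is taken between the separate, relaxed molecules of the two sides. This step's reaction energy is -27.1 kcal/mol at B3LYP/def2-SVP and -33.5 kcal/mol at B3LYP-D3(BJ)/def2-SVP; that is a shift of -6.4 kcal/mol. Within the class, over 473 counted steps, the median shift is -6.1 kcal/mol and eight of ten fall between -7.6 kcal/mol and -4.3 kcal/mol; this step, one of those counted, lies inside that span. For a further step of this class, take 6.1 kcal/mol off the value at B3LYP/def2-SVP, and the result estimates its reaction energy at B3LYP-D3(BJ)/def2-SVP, give or take 1.8 kcal/mol (how far the span above reaches from its median); the margin tells how well the one level can stand in for the other in this class, not how accurate either is. For this step the rule yields -27.1 kcal/mol less 6.1 kcal/mol, that is -33.2 kcal/mol, against -33.5 kcal/mol at B3LYP-D3(BJ)/def2-SVP; 0.3 kcal/mol apart, inside the margin.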